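A forecaster saw the structures of this step and the bonds that change; it saw no number from the calculation, neither an energy nor a length. The step as drawn is `C(/c1c(n(C)c(c1)C)C)=C1/C(C(=C(C)N1[C:5](=[O:8])[O:7][C:1](C)([CH3:6])C)C(=O)OCC)=O>>c1(cc(c(C)n1C)/C=C1/N([C:5](=[O:7])[OH:8])C(C)=C(C1=O)C(OCC)=O)C.[C:1](C)(=[CH2:6])C`. As drawn, the step is a loss of isobutene from a tert-butyl carbamate.

The reactant holds a five-membered ring with one nitrogen, a ketone carbonyl, an ester group and a methyl group, and a carbon-carbon double bond links this ring to a pyrrole ring bearing three methyl groups. The ring nitrogen carries C5, and C5 bears the carbonyl oxygen O8 and the oxygen O7. O7 is bonded to C1, the central carbon of the tert-butyl group. C6 is one of the three methyl carbons on C1, and H6 is one of its hydrogens. O8-H6 forms, while O7-C1 and C6-H6 break. C5-O8 falls to a single bond, C5-O7 rises to a double bond, and C1-C6 becomes double. The products are a carbamic acid and isobutene.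

The forecaster reasoned that the lone pair of the ring nitrogen would be shared with the ring enone system. It expected less donation into C5 and a better carbamate leaving group. It concluded that O7-C1 heterolysis should be easier, and that this gain should outweigh a less basic O8. The barrier should lie below that of a simple tert-butyl ester. The forecaster reasoned that nothing in the gas phase would stabilise the charge separation, which should limit that drop. The forecaster pictured H6 between C6 and O8, near the middle. It reasoned that a cation-like fragment on C1 would acidify C6-H6. O8 was expected to receive the proton as a strongly basic oxygen. C6-H6 should be stretched, and O8-H6 should be the longer of the two.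

Both geometries and energies are those of a neural network potential named OrbMol v2. The potential imitates ωB97M-V with def2-TZVPD. A small network trained on related steps at the potential's target DFT level corrected each electronic energy. In what comes next, barriers count from the minimum on the reactant side, in gas-phase electronic energy. The computation finds a 40.3 kcal/mol barrier. The blind guess of 37.5 kcal/mol for the barrier came out 2.8 kcal/mol too low. The step carries an energy of reaction of 10.7 kcal/mol, from start to end of the path, where the products lie together as one complex. One starting conformer underlies the barrier.

For the bonds themselves, the Wiberg bond orders were taken from GFN2-xTB. The bond to the tert-butyl carbon appears as O7-C1 measuring 1.47 Å at the start of the path and O7-C1 measuring 2.23 Å at the transition state. The optimised saddle point assigns it as O7-C1 with a bond order of 0.17. Among the bonds between heavy atoms, the same structure also shows C5-O8 with a bond order of 1.38, C5-O7 with a bond order of 1.47 and C1-C6 with a bond order of 1.37.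

Now the moving hydrogen. Set beside C6-H6 measuring 1.09 Å in the path's first minimum, the saddle point has C6-H6 measuring 1.24 Å in the transition structure. The forecast of 1.28 Å for C6-H6 came out 0.04 Å too long. The same bond appears as C6-H6 with a bond order of 0.55. The receiving oxygen shows O8-H6 with a bond order of 0.27. The computed structures give O8-H6 at 0.98 Å at the end of the path and O8-H6 measuring 1.42 Å at the saddle. The guess of 1.33 Å for O8-H6 proved 0.09 Å too short. Zero-point energy is missing from the electronic energies, while a hydrogen moves in this step.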